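`C[C:6]1(C)[CH2:3][C:7](=O)[CH2:1]1`

The ring to watch: at the saddle point the reacting atoms C6, C3, C7 and C1 form a ring of four atoms, in this step: `C[C:6]1(C)[CH2:3][C:7](=O)[CH2:1]1>>C[C:6](C)=[CH2:3].O=[C:7]=[CH2:1]`. In this step two carbon-carbon bonds break and two carbon-carbon single bonds become double bonds; the steps of its class, steps that start from one molecule, taken from two public data sets and computed anew, all share this pattern of bonds between the same elements. The sorting looks at the changing bonds and at which of them share an atom, at nothing beyond in the molecule; the members hold up to 10 non-hydrogen atoms. The reactant, `C[C:6]1(C)[CH2:3][C:7](=O)[CH2:1]1`, is a cyclobutanone: a ring of four carbons, one of them a ketone carbon. C7 is that carbonyl carbon, carrying the oxygen through a double bond and bonded to C3 and C1. Both of those are methylene carbons, with two hydrogens each. C6 is the fourth ring atom, bonded to C3 and C1, and it carries two methyl groups and no hydrogen. C6 has no bond to C7. C6-C1 breaks and C3-C7 breaks, two ring bonds that share no atom. The product side has two molecules and no ring. One is `[CH2:3]=[C:6](C)C`, isobutene, where C6-C3 rises to a double bond; C6 bears its two methyl groups and C3 its two hydrogens. The other is `[CH2:1]=[C:7]=O`, ketene, where C1-C7 rises to a double bond; C7 now bears a double bond to C1 and a double bond to oxygen, and C1 bears two hydrogens. In this class one molecule passes through the saddle point; level, geometries and harmonic frequencies: B3LYP-D3(BJ)/def2-SVP, gas phase; both barriers count from the minimum at the reactant end of the path. At absolute zero the vibrations still hold energy, the zero-point energy; its change up to the saddle point corrects the electronic barrier. With zero-point energy the barrier of this step reads 41.9 kcal/mol, in electronic energy 43.9 kcal/mol: they differ by the correction, -2.0 kcal/mol. -3.1 kcal/mol is the median correction over 63 of the class's steps, and -4.4 kcal/mol to -2.0 kcal/mol holds four in five of them; the step told here lies at the upper end of that range. Taking 3.1 kcal/mol off the electronic barrier of each of these steps gave the one with zero-point energy to within 1.3 kcal/mol in at least four cases in five: the margin to keep. Applied here the rule yields 40.8 kcal/mol, the calculation 41.9 kcal/mol; that leaves 1.1 kcal/mol, which is inside the margin.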